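`Cc1ccc(S(=O)(=O)N2C=CNC(=O)[C@H]2CC(=O)[NH:7][C@H:6]2[CH2:3][CH2:4][O:8][CH2:1][C:5]2([CH3:2])[CH3:9])cc1`

Methyl groups C2 and C9 sit together on ring carbon C5, and the amide nitrogen N7 sits on the adjacent ring carbon C6. From N7 an amide carbonyl and a methylene link lead away to another ring, a lactam whose second ring nitrogen, not the lactam N-H, carries a methylphenyl sulfonyl group. These groups all belong to the molecule `Cc1ccc(S(=O)(=O)N2C=CNC(=O)[C@H]2CC(=O)[NH:7][C@H:6]2[CH2:3][CH2:4][O:8][CH2:1][C:5]2([CH3:2])[CH3:9])cc1`. The motion is a tetrahydropyran ring leaving its chair. The ring runs C3-C4-O8-C1-C5-C6 and closes through the bond from C6 back to C3. Its oxygen, O8, lies between the methylene carbons C4 and C1, and C3, C4 and C1 carry only hydrogens. All the ring's substituents therefore stand at the neighbouring atoms C5 and C6, and C1 and C3 flank that pair. OrbMol v2 (a neural network potential) produced both geometries and energies. The drawing fixes the configuration at C6 and leaves the shape of the ring open. Which chair is the start of this step, and where do C2, C9 and N7 stand in it? The chair is the one in which C2 on C5 is axial, C9 on C5 is equatorial and N7 on C6 is axial. A chair with an axial group need not be the lower of the ring's two chairs. What form does the ring reach at the far end of the step? The two minima are a chair and a boat-like form. How does the total pucker of the ring change along the path? At the saddle point the total pucker of the ring comes to 0.56 Å; it is 0.56 Å in the chair and 0.77 Å in the boat-like form. The potential was trained to match ωB97M-V/def2-TZVPD. What does the passage from the first minimum to the second cost in energy, and where does the path end? Numbers mean gas-phase electronic energy, measured from the first minimum. The path from the chair crosses a saddle point 9.5 kcal/mol above the start. One initial conformer stands behind the barrier. The end lies 3.6 kcal/mol above the start, and the boat-like form faces a barrier of 5.9 kcal/mol for the way back. The other chair lies beyond this step and was not calculated.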